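The forecaster thought first of an alkyl group walking across a triple bond. The drawn structures say this much without any calculation: in `C#CC[CH2:9][C:8]#[N:1]` the methylene carbon C9 is bonded to the cyano carbon C8, and in `C#CC[CH2:9][N+:1]#[C-:8]` it is bonded to N1, with a formal positive charge on N1 and a formal negative charge on C8. C9-C8 breaks and C9-N1 forms, and the three reacting atoms make a ring of three at the saddle point.

What would have to be known to guess the geometry? The forecaster pictured C9 bridging C8 and N1 while partly bonded to both. It reasoned that the carbon-nitrogen unit would stay tight and slide beneath the migrating carbon. The breaking bond was expected to be stretched beyond a normal single bond, and the forming bond was expected to be somewhat the longer of the two. The forecaster judged that such a near-symmetric bridge would make the transition state central.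

What would have to be known to guess the cost? The forecaster argued that the three-centre arrangement would be electron-deficient and costly. It thought that the product would lie above the nitrile in energy. The forecaster assumed that the alkyne end of the chain would be a spectator, since it thought a saturated carbon between it and C9 would allow no conjugative help. A high barrier was expected.

Now the calculation. Where do the two bonds begin and end? It gives C9-C8 measuring 1.46 Å at the reactant end of the path, and C9-N1 measuring 1.42 Å at the product end of the path. Where do they stand in between? The saddle point shows C9-N1 at 1.86 Å and C9-C8 at 1.80 Å at the transition state. Lengths alone do not tell how much bonding remains, and for that a convention is needed: charges are IAO charges and bond orders are Wiberg bond orders in the IAO basis, at B3LYP-D3(BJ)/def2-SVP. The calculation then gives a C9-C8 bond order of 0.55 at the transition state and a C9-N1 bond order of 0.45. As a measure of position, on average the two forming and breaking bonds stand at 46% of their change in bond order. Does the path pause anywhere? According to the calculation, the path runs in one stage.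

How high is the climb? The convention comes before the number: barriers are counted from the minimum at the reactant end of the path; unless something else is named they are given in electronic energy, in the gas phase, at ωB97M-V/def2-TZVP//B3LYP-D3(BJ)/def2-SVP. The calculation gives a barrier of 58.4 kcal/mol in electronic energy above the minimum at the reactant end of the path at ωB97M-V/def2-TZVP//B3LYP-D3(BJ)/def2-SVP in the gas phase. For the two ends it gives a reaction energy of 20.3 kcal/mol in electronic energy between the minima at the two ends of the path at ωB97M-V/def2-TZVP//B3LYP-D3(BJ)/def2-SVP in the gas phase.

The guesses can now be taken one at a time. On the forming bond, the blind forecast of 1.95 Å for C9-N1 at the transition state came out 0.09 Å too long, which counts as a hit. On the breaking bond, the forecast of 1.85 Å for C9-C8 came out 0.05 Å too long, which counts as a hit. On the place of the saddle point along the path, the blind forecast that the transition state would be central holds: the saddle point is central. On the energy, the blind forecast of 62.0 kcal/mol for the barrier in electronic energy above the minimum at the reactant end of the path at ωB97M-V/def2-TZVP//B3LYP-D3(BJ)/def2-SVP in the gas phase came out 3.6 kcal/mol too high.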